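Consider first what the two partners bring to the reacting atoms. In `[O-:3][N+:1]#[C:4]C1CC1` a cyclopropyl ring sits directly on C4, and C4 is joined by a triple bond to N1, which carries the formal positive charge and is bonded in turn to O3, which carries the formal negative charge. In `CC/[CH:7]=[N:8]/C` the carbon C7 bears an ethyl group and one hydrogen, the nitrogen N8 bears a methyl group, and these two atoms are joined by a double bond. The reaction under discussion is drawn as `C1CC1[C:4]#[N+:1][O-:3].CC/[CH:7]=[N:8]/C>>CC[C@H:7]1[O:3][N:1]=[C:4](C2CC2)[N:8]1C`. The step drawn here, read from left to right, is a 1,3-dipolar cycloaddition of a nitrile oxide to an imine.

Two bonds form, C4-N8 and O3-C7, and they join the two molecules into a ring. The new ring of the drawn product has five members. In that ring C4 keeps the cyclopropyl ring, C7 keeps the ethyl group and has become a stereocentre, and N8 keeps the methyl group. C4-N1 is drawn triple on the left and double on the right, and N8-C7 drops to a single bond. Left open by the drawing are how high the path climbs, where on it the transition state lies, and in what sequence the two new bonds change; those are matters for the calculation.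

Unless something else is named, an energy here is an electronic energy at B3LYP-D3(BJ)/def2-SVP in the gas phase and a barrier is counted from the complex of the two partners. By bond order is meant the Wiberg bond order in the IAO basis. Take C4-N8 and O3-C7, the two contacts that become new bonds: once 1% of the stretch of the path in which the bonds change lies behind, the electronic energy at B3LYP-D3(BJ)/def2-SVP in the gas phase has come to 9.6 kcal/mol above the complex of the two partners; C4-N8 measures 2.44 Å (bond order 0.06), O3-C7 measures 2.56 Å (0.06).

Where does the transition state lie? The transition state comes at 24% of the stretch of the path in which the bonds change. How high does it stand? The climb comes out as a barrier of 15.7 kcal/mol at B3LYP-D3(BJ)/def2-SVP in the gas phase, in electronic energy, above the complex of the two partners. Beside it stands a barrier of 17.1 kcal/mol at ωB97M-V/def2-TZVP//B3LYP-D3(BJ)/def2-SVP in the gas phase, in electronic energy, above the complex of the two partners. How far have the bond changes come there? Judged by how far the bond changes have come at the transition state, 25% on average (under 40% early, over 60% late), the transition state is early; the per cent of the stretch says where it lies on the way, which is another measure.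

Do the two new bonds change together or one after the other? Along the path C4-N8 changes before O3-C7. C4-N8 is half changed at 34% of the stretch of the path in which the bonds change, and O3-C7 is half changed at 52% of that stretch. The path has a single stage.

Turn now to the atoms of the new ring, C4, N8, O3 and C7: once 98% of the stretch of the path in which the bonds change lies behind, the electronic energy at B3LYP-D3(BJ)/def2-SVP in the gas phase has come to 27.8 kcal/mol below the complex of the two partners; C4-N8 measures 1.43 Å (bond order 1.03), O3-C7 measures 1.44 Å (0.92). The path goes on beyond the point at 98% of that stretch: the energy there is still 3.1 kcal/mol above the minimum at the product end of the path. Overall, the calculation gives a -30.9 kcal/mol reaction energy at B3LYP-D3(BJ)/def2-SVP in the gas phase, in electronic energy, between the minima at the two ends of the path.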